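Notes on one step, for later use. `[H]/N=[CH:7]\[N:8]=[C:1](\N)[NH:6]C>>[H]/N=[CH:7]\[NH:6]C.N[C:1]#[N:8]`

Start with the left side. C1 carries three nitrogens: the amino group, N6 with its methyl group and one hydrogen, and N8, drawn with a double bond to C1. N8 links C1 to C7. C7 bears one hydrogen and another nitrogen, doubly bonded to C7 and holding a hydrogen of its own.

On the right side, N6 still has its methyl group and its hydrogen, but it now sits on C7. C1 keeps the amino group and is drawn with a triple bond to N8. One molecule goes in and two come out. So N6 has changed partners: N6-C7 forms, N6-C1 breaks and C7-N8 breaks, while C1-N8 is drawn double on the left and triple on the right. At the saddle point the reacting atoms form a ring of four atoms: N6, C1, N8 and C7.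

The saddle point and the minima on both sides were optimised at B3LYP-D3(BJ)/def2-SVP; every other level here is a single point on those geometries. Two things are open. How high is the barrier of this step at each level? And how far does each single point stand from the level of the geometry?

The level is B3LYP-D3(BJ)/def2-SVP in the gas phase and the energies are given in electronic energy, unless something else is named; a barrier is counted from the minimum at the reactant end of the path. The calculation has a barrier of 74.3 kcal/mol in electronic energy above the minimum at the reactant end of the path at B3LYP-D3(BJ)/def2-SVP in the gas phase. The first single point brings a barrier of 72.5 kcal/mol in electronic energy above the minimum at the reactant end of the path at M06-2X/def2-TZVP//B3LYP-D3(BJ)/def2-SVP in the gas phase. The other single point comes out at a barrier of 72.2 kcal/mol in electronic energy above the minimum at the reactant end of the path at ωB97M-V/def2-TZVP//B3LYP-D3(BJ)/def2-SVP in the gas phase.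

Now the energy between the two ends of the step, in the same order. The starting entry is a reaction energy of 17.7 kcal/mol in electronic energy between the minima at the two ends of the path at B3LYP-D3(BJ)/def2-SVP in the gas phase. Next stands a reaction energy of 15.1 kcal/mol in electronic energy between the minima at the two ends of the path at M06-2X/def2-TZVP//B3LYP-D3(BJ)/def2-SVP in the gas phase. The last entry is a reaction energy of 15.4 kcal/mol in electronic energy between the minima at the two ends of the path at ωB97M-V/def2-TZVP//B3LYP-D3(BJ)/def2-SVP in the gas phase.

Back to the barrier, with each single point held against the level of the geometry. For the first of the two, set against B3LYP-D3(BJ)/def2-SVP, M06-2X/def2-TZVP//B3LYP-D3(BJ)/def2-SVP lowers the barrier, counted from the minimum at the reactant end of the path, by 1.8 kcal/mol, both in electronic energy in the gas phase. For the second, set against B3LYP-D3(BJ)/def2-SVP, ωB97M-V/def2-TZVP//B3LYP-D3(BJ)/def2-SVP lowers the barrier, counted from the minimum at the reactant end of the path, by 2.1 kcal/mol, both in electronic energy in the gas phase.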